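How much do two kinds of calculation differ on the barrier of this step, and what do I allow for on a next step of its class?

Begin with the groups as they are drawn in `C[SiH:4](C)[CH2:6][C:8](c1ccccc1)=[O:9]>>C[SiH:4](C)[O:9][C:8](c1ccccc1)=[CH2:6]`. Si4 carries two methyl groups and a hydrogen, and its fourth bond goes to the methylene carbon C6. C6 bears two hydrogens and is bonded on its other side to C8. C8 is a ketone carbon: it holds the phenyl ring and a double bond to O9, and O9 has no other partner. The silicon therefore stands on the carbon next to the carbonyl group, and the carbonyl oxygen is two bonds away from C6.

The step drawn here, read from left to right, is a 1,3-shift of a silyl group from carbon to oxygen.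

Four bonds take part, and you can name each of them from the labels. Si4-C6 breaks and Si4-O9 forms. C6-C8 rises to a double bond, and C8-O9 drops to a single bond. The product is a silyl ether of an enol, in which O9 bridges Si4 and C8, and C6 is a terminal methylene end. The silyl group keeps its two methyl groups and its hydrogen, so silicon has four bonds on each side of the arrow. The phenyl ring stays on C8, and the two hydrogens stay on C6. Both molecules are neutral as drawn and contain the same atoms, so reactant and product are isomers.

The geometries come from B3LYP-D3(BJ)/def2-SVP; the barriers, electronic energies in the gas phase, count from the reactant at its lowest located minimum. This step's barrier reads 28.7 kcal/mol at M06-2X/def2-TZVP and 28.1 kcal/mol at ωB97M-V/def2-TZVP, a move by -0.6 kcal/mol. The class's own record, 83 steps computed alike: a median move of -0.6 kcal/mol, eight of ten from -0.9 kcal/mol to -0.4 kcal/mol: this step lies inside that span. A next step of this class computed alike: its barrier at M06-2X/def2-TZVP plus the class's median, give or take 0.3 kcal/mol, is what to expect at ωB97M-V/def2-TZVP: it held in eight of ten or more of these steps. On this step itself 28.7 kcal/mol with the median added gives 28.1 kcal/mol, 0.0 kcal/mol from the 28.1 kcal/mol at ωB97M-V/def2-TZVP: within that allowance; with nothing added the two barriers lie 0.6 kcal/mol apart; this step is one of the 83 steps counted.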